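`C=[C:7]([CH:5]=O)[C:6](C)=[C:4](C)C`

On C7 sit a formyl group, whose carbon is C5, and a terminal methylene group; on C6 sits one methyl group, and on C4 sit two, in the step `C=[C:7]([CH:5]=O)[C:6](C)=[C:4](C)C>>C=[C:7]=[C:6](C)[C:4](C)(C)[CH:5]=O`. Steps of two public data sets, computed anew, with the same pattern of forming, breaking and order-changing bonds between the same elements make up its class. The reactant is an open-chain aldehyde with two carbon-carbon double bonds, one from C7 to the methylene carbon and one from C6 to C4. The single bond C6-C7 joins them, so a diene runs from the methylene carbon through C7 and C6 to C4. The formyl group hangs on C7, an inner carbon of that diene, and C4 is the diene's other end. Of the four reacting atoms, C4, C6 and C7 carry no hydrogen, while C5 carries the hydrogen and the oxygen of the aldehyde. One molecule reacts alone, with no partner, and reactant and product are isomers. No hydrogen changes its place. The bond C7-C5 breaks and the new bond C4-C5 forms, so the formyl group passes from C7 to C4, across C6, and its carbon stays an aldehyde carbon. In the same step, C6-C4 drops to a single bond and C6-C7 rises to a double bond. At the saddle point, C4, C5, C6 and C7 form a ring of four atoms. The product is an allene: C7 now stands between two double bonds, one to C6 and one to the methylene carbon. C6 still bears its methyl group, and C4 is a quaternary carbon bonded to two methyl groups, C5 and C6.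

Gas phase, electronic energies, barriers from the minimum at the reactant end of the path; the geometries come from B3LYP-D3(BJ)/def2-SVP. Between B3LYP/def2-SVP and B3LYP-D3(BJ)/def2-SVP this step's barrier moves by +0.1 kcal/mol: from 63.8 kcal/mol to 63.9 kcal/mol. In its class, 808 steps computed alike, the same change comes to -0.4 kcal/mol in the median and to between -1.4 kcal/mol and +0.4 kcal/mol in eight of ten: this step lies inside that span. A small median move, -0.4 kcal/mol: what counts on a next step of this class computed alike is the allowance, 1.0 kcal/mol around the barrier at B3LYP/def2-SVP with the median added: it held in eight of ten or more of these steps. This step's own sum, 63.4 kcal/mol, misses its barrier at B3LYP-D3(BJ)/def2-SVP by 0.5 kcal/mol: within the allowance; taken as it is, the barrier at B3LYP/def2-SVP misses that at B3LYP-D3(BJ)/def2-SVP by 0.1 kcal/mol; this step is one of the 808 steps counted.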